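Student: How does this molecule get from the left of the arrow to the right: `CC(=O)OCc1cc[c:4]([N+:1]#[C-:6])cc1>>CC(=O)OCc1cc[c:4]([C:6]#[N:1])cc1`?

Tutor: At the saddle point, how much of C4-N1 is still there, and how much of C4-C6 is already there? Let us begin with the drawing, and take it slowly.

As drawn, from left to right, this step is a rearrangement of an isocyanide to a nitrile.

On the left, the ring carbon C4 is bonded to N1. N1 carries a formal plus charge and is triple-bonded to C6, which carries a formal minus charge. On the right, C4 is bonded to C6, C6 is triple-bonded to N1, and the formal charges are gone. Two bonds change: C4-C6 forms and C4-N1 breaks. N1 and C6 stay triple-bonded on both sides, so the attachment to C4 has to pass from one end of that unit to the other. The ring is unchanged, and so is the methylene with its acetate ester group, at the position opposite C4.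

Two things are open from the drawing alone. Does this exchange stop at an intermediate on the way? And what does the structure at the top of the path look like?

The calculation settles the first: the path has a single stage. For the second, start with the bond that breaks. The reactant has C4-N1 measuring 1.38 Å at the reactant end of the path, and the saddle point has C4-N1 measuring 1.78 Å at the transition state. Now the bond that forms: the product has C4-C6 measuring 1.44 Å at the product end of the path, and the saddle point has C4-C6 measuring 1.64 Å at the transition state.

Lengths alone leave your progress question open, and bond orders are the measure for it: charges are IAO charges and bond orders are Wiberg bond orders in the IAO basis, at B3LYP-D3(BJ)/def2-SVP. The optimised saddle point shows C4-C6 with a bond order of 0.68 at the transition state and C4-N1 with a bond order of 0.45. Measured against the two ends of the path, C4-C6 has covered 62% of the way to its product bond order, and C4-N1 has covered 59% of the way to its product bond order. On average the two forming and breaking bonds stand at 60% of their change in bond order, with a synchronicity of 0.98 at the transition state. The saddle point is late.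

What happens to the charge on N1 as it parts from C4? N1 holds -0.10 e on N1 at the reactant end of the path and then -0.17 e on N1 at the transition state. At the other end of the unit, C6 holds -0.07 e on C6 at the reactant end of the path and then -0.06 e on C6 at the transition state.

Which motion carries the molecule across the top? The saddle point has a single imaginary frequency of 395i cm-1, and of the stretching of the two forming and breaking bonds in the imaginary mode, C4-N1 makes up 80%.

That leaves the energies. How high is the climb, and where does the step end? Unless something else is named, an energy here is a free energy (harmonic, 1 M) at ωB97M-V/def2-TZVP on geometries from B3LYP-D3(BJ)/def2-SVP in the gas phase, and a barrier is counted from the reactant at its lowest located minimum. The calculation gives a 35.9 kcal/mol barrier in free energy (harmonic, 1 M) above the reactant at its lowest located minimum at ωB97M-V/def2-TZVP//B3LYP-D3(BJ)/def2-SVP in the gas phase. For the end of the step, it gives a reaction energy of -19.1 kcal/mol in free energy (harmonic, 1 M) between the separate, relaxed molecules of the two sides at ωB97M-V/def2-TZVP//B3LYP-D3(BJ)/def2-SVP in the gas phase.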